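How do these two molecules end up as one product with two rings, and what does the path between them look like?

Good question, and we can take it slowly, starting at the reactant end of the path, where every bond still stands as drawn. Here is the reaction with its labels: `CC[C:6]#[N+:1][CH2-:3].C1CO[CH:4]=[CH:9]C1>>CC[C:6]1=[N:1][CH2:3][C@@H:4]2OCCC[C@H:9]12`. As drawn, from left to right, this step is a 1,3-dipolar cycloaddition of a nitrile ylide to an alkene.

Read the left side atom by atom. In the open-chain partner, `[CH2-:3][N+:1]#[C:6]CC`, an ethyl group sits on C6, C6 carries a triple bond to N1, and N1 is joined to C3, a methylene end. N1 bears the formal plus charge and C3 the formal minus charge. The other partner, `[CH:9]1=[CH:4]OCCC1`, is a six-membered ring with one oxygen atom in it. Its one double bond joins C4 and C9, and C4 is the ring carbon that holds the oxygen.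

Now read the right side. C6 is bonded to C9 and C3 is bonded to C4, so a new five-membered ring closes through C6, N1, C3, C4 and C9. That ring shares C4 and C9 with the six-membered ring of the oxygen partner. C6 keeps its ethyl group and now carries a double bond to N1, and the ring oxygen stays on C4. Two bonds form, C6-C9 and C3-C4, and C9-C4 drops to a single bond.

Those are the atoms to keep in view. Two conventions apply from here on. Unless something else is named, barriers are counted from the complex of the two partners and given in electronic energy, in the gas phase, at B3LYP-D3(BJ)/def2-SVP. Bond orders are Wiberg bond orders in the IAO basis and charges are IAO charges.

Now put your eye on the two new bonds, C6-C9 and C3-C4: at 26% of the stretch of the path in which the bonds change, the electronic energy at B3LYP-D3(BJ)/def2-SVP in the gas phase is 13.4 kcal/mol above the complex of the two partners, with C6-C9 at 2.48 Å (bond order 0.16), C3-C4 at 2.55 Å (0.16).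

Where does the transition state lie? 36% of the stretch of the path in which the bonds change lies before the transition state.

How high does it stand? The calculation gives a barrier that comes to 14.5 kcal/mol above the complex of the two partners, in electronic energy at B3LYP-D3(BJ)/def2-SVP in the gas phase. Beside it stands a barrier that comes to 16.0 kcal/mol above the complex of the two partners, in electronic energy at ωB97M-V/def2-TZVP//B3LYP-D3(BJ)/def2-SVP in the gas phase.

How far have the two forming bonds come at that point? At the transition state the two forming bonds stand, on average, at 27% of their change in bond order; under 40% counts as early and over 60% as late, so it is early; the per cent of the stretch measures something else, the place on the way.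

The path has a single stage.

Return now to C6 and C9, and to C3 and C4: at 98% of the stretch of the path in which the bonds change, the electronic energy at B3LYP-D3(BJ)/def2-SVP in the gas phase is 41.2 kcal/mol below the complex of the two partners, with C6-C9 at 1.75 Å (bond order 0.90), C3-C4 at 1.64 Å (0.94).

The point at 98% of that stretch is not the path's end: its energy stands 21.2 kcal/mol above the minimum at the product end of the path. The calculation arrives at a reaction energy that comes to -62.4 kcal/mol between the minima at the two ends of the path, in electronic energy at B3LYP-D3(BJ)/def2-SVP in the gas phase. This step's reaction energy is better taken from ωB97M-V/def2-TZVP, which on the same geometries gives -71.1 kcal/mol.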